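Notes to self on this one. Reactant end of the path: the ring is whole, and the step is drawn as `COC(=O)[C:8]1=[C:5](c2ccccc2F)[CH2:1][O:4][C:2](=O)[CH2:7]1>>COC(=O)[C:8]([C:5](c1ccccc1F)=[CH2:1])=[CH2:7].O=[C:2]=[O:4]`. The step drawn here, read from left to right, is a retro-hetero-Diels-Alder loss of carbon dioxide from a 3,6-dihydro-2-pyranone to a diene.

Read the left side atom by atom. The ring has six members, one of them oxygen. Going round it: C8, C5, C1, O4, C2, C7, and back to C8. C8 and C5 share the ring's double bond. C8 carries the methyl ester group; C5 carries a phenyl ring with fluorine on the carbon next to the attachment. C1 and C7 are methylene carbons. C1 is bound to O4, C2 is the carbonyl carbon of the ring, and C7 links C2 back to C8.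

Now the right side. Two bonds break: C7-C2 and C1-O4. C2, O4 and the carbonyl oxygen leave as carbon dioxide, and O4-C2 rises to a double bond. The four carbons C7, C8, C5 and C1 remain as a chain that keeps the ester group and the aryl ring: C7-C8 rises to a double bond, C5-C1 rises to a double bond, and C8-C5 drops to a single bond.

Two conventions for what comes next. What follows is electronic energy at B3LYP-D3(BJ)/def2-SVP in the gas phase wherever nothing else is named, with each barrier counted from the minimum at the reactant end of the path. The charges are IAO charges and the bond orders are of Wiberg's kind, in the IAO basis.

The two bonds to watch are C7-C2 and C1-O4. At 5% of the stretch of the path in which the bonds change the electronic energy at B3LYP-D3(BJ)/def2-SVP in the gas phase is 16.0 kcal/mol above the minimum at the reactant end of the path, with C7-C2 at 1.53 Å (bond order 0.93), C1-O4 at 1.63 Å (0.84).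

How high does the path climb? In the calculation the climb comes out as a 44.7 kcal/mol barrier in electronic energy above the minimum at the reactant end of the path at B3LYP-D3(BJ)/def2-SVP in the gas phase, beside a 50.0 kcal/mol barrier in electronic energy above the minimum at the reactant end of the path at ωB97M-V/def2-TZVP//B3LYP-D3(BJ)/def2-SVP in the gas phase.

Where does the transition state lie? The transition state lies at 53% of the stretch of the path in which the bonds change, and judged by how far the bond changes have come, the transition state is central.

At the transition state, which of C1-O4 and C7-C2 has come further? C1-O4 is further along than C7-C2 at the transition state.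

And do the two bonds break together or one after the other? Along the path C7-C2 lags behind C1-O4. Marks on the path for each bond: C1-O4 reaches half of its change at 42% of the stretch of the path in which the bonds change, and C7-C2 reaches half of its change at 59% of that stretch. As for the shape of the path, along the path the bonds change in one stage.

Then C7-C2 and C1-O4 once more. At 73% of the stretch of the path in which the bonds change the electronic energy at B3LYP-D3(BJ)/def2-SVP in the gas phase is 37.6 kcal/mol above the minimum at the reactant end of the path, with C7-C2 at 2.03 Å (bond order 0.28), C1-O4 at 2.31 Å (0.09). At 73% of that stretch the path is not yet at its end: the energy there lies 39.5 kcal/mol above the minimum at the product end of the path. The calculation gives a reaction energy in electronic energy between the minima at the two ends of the path at B3LYP-D3(BJ)/def2-SVP in the gas phase that comes to -1.9 kcal/mol.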